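Which groups sit on the reacting atoms of `C/[C:2](=[CH:7]/[C:6](C(F)(F)F)=[O:3])[O:4][C:5](=O)c1c(F)c(F)c(F)c(F)c1F>>C[C:2](/[CH:7]=[C:6](/C(F)(F)F)[O:3][C:5](=O)c1c(F)c(F)c(F)c(F)c1F)=[O:4]`? On the left, C2 carries a methyl group and the oxygen O4, and it is double-bonded to C7, which bears one hydrogen. C7 is joined to C6, and C6 carries a trifluoromethyl group and the carbonyl oxygen O3. O4 is bonded to C5, the carbonyl carbon of a pentafluorobenzoyl group. The left side is therefore an enol ester at C2 and a trifluoromethyl ketone at C6.

What lies between the two oxygens? Three carbons link them: C2, C7 and C6. As drawn, O4 and C6 lie on the same side of the C7-C2 double bond.

What stands on the right? The pentafluorobenzoyl group now sits on O3, and C6 is the enol ester carbon, still bearing its trifluoromethyl group and double-bonded to C7. O4 is now the carbonyl oxygen of a methyl ketone at C2. As drawn, C2 and O3 lie on the same side of the C6-C7 double bond. The two sides are isomers.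

Which atom travels? C5 does. It keeps its own carbonyl oxygen and its bond to the fluorinated ring, and it exchanges O4 for O3 as its partner. The chain between the two oxygens keeps all its atoms and exchanges the pattern of its double bonds. No hydrogen moves, and the methyl group, the trifluoromethyl group and the fluorinated ring are bystanders.

How high is the saddle point between these two structures?

Each number in a solvent rests on single points at the gas-phase geometries, in electronic energy at B3LYP-D3(BJ)/def2-SVP, and is set against the gas phase; the barrier is counted from the minimum at the reactant end of the path; up to 0.5 kcal/mol counts as about the same. In the calculation, the transfer of C5 from O4 to O3 has a barrier of 13.9 kcal/mol in the gas phase. The conductor-like model raises the barrier by 0.8 kcal/mol in acetonitrile and raises it by 0.5 kcal/mol in toluene: the second counts as about the same as in the gas phase. SMD raises the barrier by 0.6 kcal/mol in acetonitrile and raises it by 0.2 kcal/mol in toluene: the second counts as about the same as in the gas phase. The conductor-like model and SMD lie within 0.5 kcal/mol of each other in the barrier, for each solvent.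

What happens at the atoms that carry the change?

The charges are IAO charges. The labelled atoms are the acyl carbon C5, the oxygens O3 and O4 and the chain carbons C2, C7 and C6, and at them O3-C5 forms, O4-C5 breaks, C6-C7 and C2-O4 each rise to a double bond, and O3-C6 and C7-C2 each drop to a single bond. At the transition state the labelled atoms bear 0.14 e more charge, signs aside, than at the reactant end of the path. In every 100 steps computed alike whose labelled atoms bear over 0.10 e more charge, signs aside, at the transition state, acetonitrile in the conductor-like model lowers the barrier in 64, raises it in 16 and leaves it about the same in 20: this step belongs to the 16 with the higher barrier; in SMD acetonitrile raises this step's barrier.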